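What barrier does this step have, and how long are the two carbon-carbon bonds that form at the saddle point?

The drawn reaction is `c1ccc(c(/[CH:3]=[CH:4]/C(=O)c2ncccc2)c1)O.[CH:7]1=[CH:1][CH:6]=[CH:2]C1.c1(NC(NC2CCCCC2)=S)cc(cc(c1)C(F)(F)F)C(F)(F)F>>[CH:6]1[C@H:2]2[C@H:3](c3c(O)cccc3)[C@@H:4](C(c3ncccc3)=O)[C@@H:7]([CH:1]=1)C2.FC(c1cc(C(F)(F)F)cc(c1)NC(=S)NC1CCCCC1)(F)F`. In the substrate, C4 carries the carbonyl carbon of the pyridyl ketone, C3 carries the hydroxyphenyl ring, and C4 and C3 are joined by a double bond. In the cyclopentadiene, C2 is double-bonded to C6 and C1 is double-bonded to C7, while C2 and C7 are both joined to the ring methylene. The aryl cyclohexyl thiourea appears unchanged on both sides. Between the two sides, C3-C2 and C4-C7 form. C4-C3, C2-C6 and C1-C7 each drop to a single bond, and C6-C1 becomes a double bond.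

The reaction is a Diels-Alder reaction of an unsaturated carbonyl compound with a thiourea beside it.

The forecaster was given the drawings, the changing bonds, the method and the questions, and no number. The forecaster reasoned that the ketone would polarise the alkene and make C3 the electrophilic end. It expected C3-C2 to be the shorter of the two forming bonds at the saddle point, and it thought the electron-poor pyridyl ketone and the thiourea would widen the gap between them. The forecaster argued that the aryl group on C3 would hinder approach at that carbon, so C3-C2 should not become very short.

For the barrier, the forecaster judged cyclopentadiene to be a very reactive diene. It reasoned that the ortho-hydroxyphenyl group would donate electrons into the enone, and it thought the loss of aryl conjugation at C3 would cost further energy. Activation by the thiourea was thought to give part of that back. The forecaster also reasoned that the energy of association between the partners would be unavailable to lower the barrier.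

The source of geometries and energies is the neural network potential OrbMol v2. The potential aims to copy ωB97M-V with def2-TZVPD. A small network taught on like steps at the potential's target DFT level corrected both geometries and energies.

Values are gas-phase electronic energy, counted from the reactant-side minimum; at the start of the path the molecules lie together as a single complex.

The calculation returns an activation barrier of 17.0 kcal/mol. The blind guess of 17.0 kcal/mol for the barrier came out right to the printed digit. For the step as a whole there is a reaction energy of -17.7 kcal/mol between the path's two minima, with the products still together as one complex. Only one starting arrangement and conformer of the partners was followed.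

Now the geometry. GFN2-xTB gave the bond orders, of Wiberg's kind. The optimised saddle point has C3-C2 of length 2.02 Å at the saddle point, against C3-C2 measuring 1.57 Å at the end of the path. The blind guess of 2.12 Å for C3-C2 in the transition structure turned out 0.10 Å too long. The forming bonds appear as C3-C2 with a bond order of 0.43 and C4-C7 with a bond order of 0.19. The former alkene bond shows C4-C3 with a bond order of 1.36. The diene ring shows C2-C6 with a bond order of 1.39, C6-C1 with a bond order of 1.40 and C1-C7 with a bond order of 1.51. Across C4 and C7 the structure has C4-C7 at 2.44 Å at the saddle point, against C4-C7 measuring 1.57 Å at the path's end. The blind forecast of 2.60 Å for C4-C7 in the transition state was 0.16 Å too long. A hydrogen bond that is not drawn joins a hydrogen on nitrogen of the aryl cyclohexyl thiourea to a carbonyl oxygen at all three points. Not drawn is a hydrogen bond at all three points, from another hydrogen on nitrogen of the aryl cyclohexyl thiourea to a carbonyl oxygen. The carbonyl group on the alkene lies under the diene (endo), and the other approach is not told here.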